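The 4-pyridyl member: `CC[S+:4]([CH2:6][CH3:3])[CH-:7]c1ccncc1>>[CH2:3]=[CH2:6].CC[S:4][CH2:7]c1ccncc1`

The pentafluorophenyl member: `CC[S+:4]([CH2:6][CH3:3])[CH-:7]c1c(F)c(F)c(F)c(F)c1F>>[CH2:3]=[CH2:6].CC[S:4][CH2:7]c1c(F)c(F)c(F)c(F)c1F`

Each of the two reactions drawn here, read from left to right, is an alpha',beta elimination of a free sulfonium ylide over five centres, the ylide carbon taking the beta hydrogen, giving an alkene and a sulfide.

Same in both reactions: a sulfonium ylide with S4 as the sulfur, a formal plus charge there, and a formal minus charge on the neighbouring C7. Besides C7, S4 carries two ethyl groups. One ethyl group reacts: C6 is its carbon on sulfur, C3 its methyl end, and H3 a hydrogen on C3. The other ethyl group stays unchanged through the drawing and has no labels. The reacting atoms run as a chain: C7, S4, C6, C3, H3. In both members H3-C7 forms, H3-C3 breaks and C6-S4 breaks, so one bond forms and two break. C3-C6 rises to a double bond. The bond between the sulfur and the ylide carbon stays in place.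

One thing differs: the group on C7. In the 4-pyridyl member it is a pyridine ring, joined through the carbon opposite its nitrogen. In the pentafluorophenyl member it is a benzene ring with fluorine on each of the five other ring carbons. Either way the group sits directly on C7, an atom that takes on a new bond, and no ring atom has a bond that forms or breaks. The products are ethene, from C3 and C6, and a neutral sulfide: S4 bonded to the unreacted ethyl group and to C7, which now holds two hydrogens, the former H3 among them, and the ring.

Both levels use one set of geometries, optimised at B3LYP-D3(BJ)/def2-SVP; gaps of 1.0 kcal/mol or less are left uncalled; for either member a barrier is the height above the reactant at its lowest located minimum; the barriers are given in electronic energy, in the gas phase.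

The 4-pyridyl member comes to a barrier of 15.3 kcal/mol at B3LYP-D3(BJ)/def2-SVP, the pentafluorophenyl member to one of 13.8 kcal/mol: the two lie 1.5 kcal/mol apart, and the pentafluorophenyl member has the lower barrier.

At ωB97M-V/def2-TZVP the barrier is 25.1 kcal/mol for the 4-pyridyl member and 23.1 kcal/mol for the pentafluorophenyl member, a gap of 2.0 kcal/mol with the pentafluorophenyl member as the lower.

Between B3LYP-D3(BJ)/def2-SVP and ωB97M-V/def2-TZVP the two barriers move by +9.8 kcal/mol (the 4-pyridyl member) and +9.3 kcal/mol (the pentafluorophenyl member); with its sign, as the pentafluorophenyl member's barrier less the 4-pyridyl member's, the gap reads -1.5 kcal/mol and then -2.0 kcal/mol: a move of 0.5 kcal/mol.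

Across 51 counted pairs of 49 reactions in this class, by size, the median move is 9.3 kcal/mol for a barrier and 0.5 kcal/mol for a gap, and eight gaps of ten move by 1.1 kcal/mol or less; 17 of the pairs have a gap that is called at B3LYP-D3(BJ)/def2-SVP: at ωB97M-V/def2-TZVP the order is kept in 13 of these, turned round in none and too close to call in 4; this pair is among those counted.

With a further pair of the class in view, carry the gap over from B3LYP-D3(BJ)/def2-SVP to ωB97M-V/def2-TZVP unchanged and allow 1.1 kcal/mol, which covers eight cases of ten; the barriers themselves move at least twice as far: 9.3 kcal/mol in the median against 0.5 kcal/mol; the 1.1 kcal/mol comes from the spread of the gaps' moves and says nothing of the error of either level.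

For this pair the gap's move is 0.5 kcal/mol: within the 1.1 kcal/mol that covers eight cases of ten; the pentafluorophenyl member has the lower barrier at B3LYP-D3(BJ)/def2-SVP and at ωB97M-V/def2-TZVP alike: the order holds.

How often such an estimate holds was counted on some computed cases of the class; for further cases it may hold less often.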